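The 4-chlorophenyl member: `Clc1ccc([N:5]=[N+:3]=[N-:1])cc1.N#C[C:9]#[C:8]C#N>>N#C[c:9]1[n:5](-c2ccc(Cl)cc2)[n:3][n:1][c:8]1C#N`. The ethyl member: `CC[N:5]=[N+:3]=[N-:1].N#C[C:9]#[C:8]C#N>>CC[n:5]1[n:3][n:1][c:8](C#N)[c:9]1C#N`.

The two reactions shown share their class: either one, taken from left to right as drawn, is a 1,3-dipolar cycloaddition of an azide to an alkyne.

Same in both members: the left-hand side has the alkyne, with C9 and C8 joined by a triple bond and a cyano group on each of those two carbons, plus an azide, a chain of N5, N3 and N1 with a formal plus charge on N3 and a formal minus charge on N1. Also shared: the right-hand side is one molecule, and it holds one five-membered ring of three nitrogens and two carbons. Going round, the ring atoms run N5, N3, N1, C8, C9 and back to N5. Two bonds are new on the right-hand side: N5-C9 forms and N1-C8 forms, and these close the ring. The drawing breaks no bond outright. C9-C8 is triple on the left-hand side and a ring bond on the right-hand side, and N3-N1 is a ring bond there too. The formal charges on N3 and N1 are gone.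

The one changed group is the group on N5: a 4-chlorophenyl ring in the 4-chlorophenyl member, an ethyl group in the ethyl member. Note for later: on both sides it sits directly on N5, an atom that gains a new bond, and on the right-hand side it stands next to C9. In the 4-chlorophenyl member, the chlorine is on the ring carbon opposite the one bonded to N5.

Two reaction energies within 1.0 kcal/mol of each other are too close to call; otherwise the more negative one is named as the lower; the four reaction energies are electronic energies, computed for the gas phase; either member's reaction energy is a difference between the separate, relaxed molecules of the two sides: right-hand side less left-hand side; at neither level is a structure relaxed again: reactants and products stand as optimised at B3LYP-D3(BJ)/def2-SVP.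

The reaction energies at B3LYP-D3(BJ)/def2-SVP are -64.9 kcal/mol (the 4-chlorophenyl member) and -71.6 kcal/mol (the ethyl member); the difference comes to 6.7 kcal/mol, and the lower value belongs to the ethyl member.

At ωB97M-V/def2-TZVP, -70.8 kcal/mol is computed as the reaction energy of the 4-chlorophenyl member, -77.2 kcal/mol as that of the ethyl member: a difference of 6.4 kcal/mol, and the ethyl member lies lower.

The ethyl member's reaction energy less the 4-chlorophenyl member's equals the energy of an exchange on paper, in which the ethyl member's reaction runs forwards and the 4-chlorophenyl member's backwards.

As the level changes, the 4-chlorophenyl member's reaction energy shifts by -5.9 kcal/mol, the ethyl member's by -5.6 kcal/mol; that takes the difference from -6.7 kcal/mol to -6.4 kcal/mol: a change of 0.3 kcal/mol.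

Within the class (697 counted pairs from 504 reactions), one reaction energy shifts by 0.6 kcal/mol and a pair's difference by 0.4 kcal/mol (median sizes); in eight pairs out of ten the difference changes by 0.8 kcal/mol at most; ranking is possible at B3LYP-D3(BJ)/def2-SVP for 438 pairs: at ωB97M-V/def2-TZVP the ranking comes out the same in 398, opposite in none, too close to call in 40; this pair was itself counted for the class.

For a pair of the class that was not counted, estimate the difference at ωB97M-V/def2-TZVP by the one at B3LYP-D3(BJ)/def2-SVP; eight times out of ten the two lie within 0.8 kcal/mol; the ranking is kept in 398 of 438 ranked pairs; for a single reaction energy the median shift is 0.6 kcal/mol: above a difference's 0.4 kcal/mol, yet under twice that; the accuracy of either level is not what these counts test.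

Carried over unchanged, this pair's difference would be off by 0.3 kcal/mol, within the 0.8 kcal/mol allowed; the ethyl member stays the lower member, at B3LYP-D3(BJ)/def2-SVP and at ωB97M-V/def2-TZVP.

How often such an estimate holds was counted on some computed cases of the class; for further cases it may hold less often.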